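`C#C[C:4](=O)[CH2:2][CH:7](C)[CH3:3]>>C[CH:7]=[CH2:2].C#C[C:4](=O)[CH3:3]` The starting material is an alkynyl ketone with an isobutyl group on the carbonyl carbon; the products are propene and the alkynyl methyl ketone. One bond forms, C3-C4. Two bonds break, C7-C3 and C2-C4. The reacting atoms make a ring of four atoms at the transition state. In the calculation, at the product end of the path the product molecules lie side by side in one complex.

The IAO charges on the labelled atoms, at B3LYP-D3(BJ)/def2-SVP, in e, each at the reactant end of the path, at the transition state and at the product end: C3 -0.38, -0.47, -0.43; C7 -0.06, 0.06, -0.12; C2 -0.28, -0.30, -0.30; C4 0.36, 0.34, 0.38.

C7 is the branching carbon of the isobutyl group, joined to the methylene carbon and to two methyl groups, and it ends up as the middle carbon of propene. The computed charges show that at the transition state C7 is more positive than at the reactant end of the path, by 0.12 e, and than at the product end, by 0.18 e.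

Bond by bond, the Wiberg order (IAO basis, at B3LYP-D3(BJ)/def2-SVP) at the reactant end of the path, the transition state, the product end: C3-C4 0.00, 0.56, 1.00; C7-C3 1.02, 0.25, 0.00; C2-C4 0.98, 0.70, 0.00; C7-C2 0.97, 1.19, 1.97.

C7-C3 joins the branching carbon to the methyl group that changes place, and C2-C4 joins the methylene group to the carbonyl carbon. By the bond orders, of the bonds that form or break, C7-C3, which breaks, has come furthest at the transition state, 76% of its change in bond order, and C2-C4, which breaks, least, 29%. A synchronicity of 1 would mean that the bonds that form or break (C3-C4, C7-C3 and C2-C4) have all gone through the same share of their change in bond order at the transition state; it is 0.77, and the bonds that only change their order are not counted in it. C3-C4 is the new link between the migrating methyl carbon and the carbonyl carbon. In the mode that belongs to the single imaginary frequency of 884i cm-1 at the transition state, C3-C4 has the largest share of the stretching of the three forming and breaking bonds: 58%.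

Two of the changing bonds end at C7, the one to the departing methyl group and the one to the methylene carbon. Reactant end of the path, transition state, product end: in that order, the sum of the Wiberg orders of the changing bonds that end at one atom: C7 (C7-C3 and C7-C2): 1.99, 1.44, 1.97, the transition state's the lowest of the three. Where a labelled carbon or hydrogen atom with two or more changing bonds is more positive at the transition state than at either end of the path, the sum of these bonds' orders is lowest at the transition state, by 0.10 or more against both ends, in 84 of every 100 such atoms in the steps computed for this set as this one was, neither lowest nor highest by that much in 15, and highest in 1; C7 belongs to the 84 with the lowest sum at the transition state.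

For this methyl transfer onto the carbonyl carbon with release of propene, the calculation gives a barrier of 96.5 kcal/mol in electronic energy above the minimum at the reactant end of the path at ωB97M-V/def2-TZVP//B3LYP-D3(BJ)/def2-SVP in the gas phase.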